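Start at the benzene ring at the far end of this molecule: `c1ccc2c(c1)[C@@H]1C[C@@H]3C[C@H]2C[C@:5]([N:4]2[CH2:1][CH2:2][CH2:7][CH2:3][CH2:6]2)(C1)O3`. The benzene ring is fused to a bridged carbon cage, and each of its two fused carbons leads to a bridgehead carbon. Following the methylene links round the cage brings you to C5, the only labelled cage atom. C5 is bonded to an oxygen that bridges across the cage, and it is also bonded to N4. N4 is the nitrogen of a piperidine ring, which runs through C1, C2, C7, C3 and C6 and back to N4. That ring is the moving part. What happens here is a piperidine ring passing out of its chair. A chair stands at the start and a twist-boat at the end. The chair is the one in which C5 on N4 is equatorial. Behind both energies and geometries stands OrbMol v2 (a neural network potential). A forecast was made from the drawing alone.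

The forecaster began from cyclohexane, reading the ring as a saturated cyclic amine, and reasoned that the path to the twist-boat had to cross a half-chair-like region where ring torsions come close to eclipsing. With one hydrogen fewer on nitrogen there seemed to be fewer such contacts, which argued for a barrier just under the cyclohexane value, in spite of the shorter bonds to nitrogen. The forecaster took the cage at C5 as the main disturbance: even equatorial on N4 it appeared to crowd the hydrogens on C1 and C6, and flattening at N4 with a turn about N4-C5 looked likely to ease this, trimming both the barrier and the twist-boat energy a little. Against that, the forecaster weighed the nitrogen lone pair donating into the bond from C5 to oxygen, which favoured one rotation about N4-C5, but judged that the cage could turn to follow it at little cost. The forecaster otherwise treated the benzo-fused cage as rigid and passive, acting through its bulk alone. The forecaster's final picture was an ordinary ring inversion, with energies not far from those of the parent ring.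

The zero is the first minimum, with gas-phase electronic energy, where nothing else is named. The computation gives a barrier of 11.1 kcal/mol in electronic energy. The barrier is that of one initial conformer. The guess of 9.8 kcal/mol for the barrier in electronic energy came out 1.3 kcal/mol too low. The companion figure is 11.2 kcal/mol as the free energy of activation at 298 K (low modes treated after Grimme). The path also has a barrier of 5.1 kcal/mol in electronic energy for the way back. The end lies 6.0 kcal/mol above the start in electronic energy. For end minus start in electronic energy the forecast was 4.8 kcal/mol, 1.2 kcal/mol too low. The free energy of the step at 298 K comes to 6.1 kcal/mol. The potential was built to copy ωB97M-V with def2-TZVPD. Two readings follow the ring along the path. In the chair the angle sum at N4 is about 340°, at the transition state 351°, in the twist-boat about 345°. At the transition state the total pucker of the ring comes to 0.58 Å; it is 0.59 Å in the chair and 0.76 Å in the twist-boat. This is the first leg of a ring inversion; the way on to the other chair was not computed.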